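Start with the drawing. `C[C:6](C)=[S+:3][O-:7]` has two methyl groups on C6, and C6 is double-bonded to S3. S3 carries the positive formal charge and is bonded to O7, which carries the negative one. `c1cncc(C[C:1]#[CH:4])c1` has a triple bond between C1 and C4. C4 is the terminal carbon and bears one hydrogen. C1 bears a methylene group, and that methylene links to a pyridine ring. One end of the triple bond is substituted and the other end is not. C6 and O7 are the two ends of the chain through S3. The alkyne has to bridge those two ends. I see two ways to do that.

One way joins C1 to C6 and C4 to O7. That is the substituted carbon at carbon path: `C[C:6](C)=[S+:3][O-:7].c1cncc(C[C:1]#[CH:4])c1>>C[C:6]1(C)[S:3][O:7][CH:4]=[C:1]1Cc1cccnc1`. Here C6-C1 forms and O7-C4 forms, and the product is `C[C:6]1(C)[S:3][O:7][CH:4]=[C:1]1Cc1cccnc1`. The other way joins C4 to C6 and C1 to O7. That is the substituted carbon at oxygen path: `C[C:6](C)=[S+:3][O-:7].c1cncc(C[C:1]#[CH:4])c1>>C[C:6]1(C)[S:3][O:7][C:1](Cc2cccnc2)=[CH:4]1`. Here C6-C4 forms and O7-C1 forms, and the product is `C[C:6]1(C)[CH:4]=[C:1](Cc2cccnc2)[O:7][S:3]1`. Each product is a five-membered ring of C6, S3, O7 and the two alkyne carbons. On both paths C6-S3 drops to a single bond. C1-C4 is drawn as a double bond in both products. The two paths differ in the pairing of the ends.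

What would one expect from these structures alone? The forecaster expected two effects to point the same way. The forecaster reasoned that the arm on C1 would push into the two methyl groups if C1 met C6. It reasoned that C1 at O7 would leave that arm clear and that the small hydrogen-bearing C4 would come to lie beside the methyl groups. The forecaster argued that C6 would be the electrophilic end and that O7 would be the nucleophilic end. It reasoned that the alkyl-bearing C1 would push electron density toward C4, and that C4 would have the larger coefficient in the filled orbital. The forecaster thought that the best orbital match would join C4 to C6 and C1 to O7. The forecaster expected that the substituted carbon at oxygen path would have the lower barrier. It guessed a figure for the gap between the two barriers.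

Unless something else is named, an energy here is an electronic energy at ωB97M-V/def2-TZVP on geometries from B3LYP-D3(BJ)/def2-SVP in the gas phase, and a barrier is counted from the separated molecules. The blind forecast that the substituted carbon at oxygen path would have the lower barrier holds: the barrier in electronic energy above the separated molecules at ωB97M-V/def2-TZVP//B3LYP-D3(BJ)/def2-SVP in the gas phase on the substituted carbon at oxygen path, 22.7 kcal/mol, is lower than that on the substituted carbon at carbon path, 24.4 kcal/mol. On the size of the gap, the blind forecast of 2.5 kcal/mol for the gap by which the substituted carbon at oxygen path would lie below the other, both barriers taken in electronic energy above the separated molecules at ωB97M-V/def2-TZVP//B3LYP-D3(BJ)/def2-SVP in the gas phase, came out 0.8 kcal/mol too large, which counts as a hit.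

Now I follow each path to its transition state. By bond order is meant the Wiberg bond order in the IAO basis, by charge the IAO charge, at B3LYP-D3(BJ)/def2-SVP. I take the substituted carbon at carbon path now. C6-C1 stands at 32% of its change in bond order at the transition state of the substituted carbon at carbon path, and O7-C4 stands at 32% of its change in bond order. C6-C1 and O7-C4 are about equally far along at the transition state of the substituted carbon at carbon path. I turn to the substituted carbon at oxygen path. C6-C4 stands at 36% of its change in bond order at the transition state of the substituted carbon at oxygen path, and O7-C1 stands at 24% of its change in bond order. As for the position on the path, the transition state is early in both paths.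

Time to commit to the comparison of the two barriers. In the calculation, the substituted carbon at oxygen path is favoured over the substituted carbon at carbon path, of the paths computed, and the barrier in electronic energy above the separated molecules at ωB97M-V/def2-TZVP//B3LYP-D3(BJ)/def2-SVP in the gas phase of the substituted carbon at oxygen path lies 1.7 kcal/mol below that of the substituted carbon at carbon path. I check the same two transition states at the geometry's own level, where the barrier in electronic energy above the separated molecules at B3LYP-D3(BJ)/def2-SVP in the gas phase on the substituted carbon at carbon path, 13.9 kcal/mol, and that on the substituted carbon at oxygen path, 13.2 kcal/mol, are about the same. On the product side, the reaction energy in electronic energy between the separate, relaxed molecules of the two sides at ωB97M-V/def2-TZVP//B3LYP-D3(BJ)/def2-SVP in the gas phase on the substituted carbon at oxygen path, -49.9 kcal/mol, is lower than that on the substituted carbon at carbon path, -47.4 kcal/mol.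

Where do the two transition states differ? I begin at the dimethyl carbon, where the charge on C6 at the transition state of the substituted carbon at carbon path, -0.09 e, and that at the transition state of the substituted carbon at oxygen path, -0.08 e, are about the same. Next come the alkyne carbons. The substituted carbon at carbon path has -0.10 e on C1 at the transition state of the substituted carbon at carbon path and -0.12 e on C4. The substituted carbon at oxygen path has -0.26 e on C4 at the transition state of the substituted carbon at oxygen path and 0.05 e on C1. At the oxygen, the charge on O7 at the transition state of the substituted carbon at oxygen path, -0.73 e, is more negative than that at the transition state of the substituted carbon at carbon path, -0.68 e. Does the charge on O7 at the transition state go along with the barrier here?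

In this pair the lower barrier in electronic energy above the separated molecules at ωB97M-V/def2-TZVP//B3LYP-D3(BJ)/def2-SVP in the gas phase goes with the more negative charge on O7 at the transition state.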